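Which bonds change in the step `C[c:10]1[n:5][n:9][cH:11][n:2][n:3]1.CC(C)(C)[C:7]#[CH:1]>>CC(C)(C)[C:7]1=[CH:1][C@@:10]2(C)[N:5]=[N:9][C@@H:11]1[N:2]=[N:3]2`, and how does this step stand in its class?

As drawn, from left to right, this step is a Diels-Alder reaction of an azine with an alkyne.

C10-C1 and C11-C7 have to be made, and no bond has to be broken outright. The azine is a six-membered ring of two carbon atoms and four nitrogen atoms, with a methyl group on one carbon and a hydrogen on the other. C10 bears that methyl group and C11 that hydrogen, and the ring runs C10, N5, N9, C11, N2, N3. The alkyne is a terminal one: C1 bears a hydrogen and C7 a tert-butyl group. C10-N3, C10-N5, N2-C11 and N9-C11 each drop to a single bond. N3-N2 and N5-N9 each rise to a double bond. C1-C7, the triple bond of the alkyne, drops to a double bond. The product is one bicyclic molecule with C10 and C11 as its bridgeheads, linked by three two-atom bridges: N5-N9, N3-N2 and C1-C7. The four neighbours of C10 are the methyl carbon, C1, N3 and N5; those of C11 are the hydrogen, C7, N2 and N9.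

Reaction energies are differences between the separate, relaxed molecules of the two sides; the geometries come from B3LYP-D3(BJ)/def2-SVP and stay the same at both levels; the energies are electronic, in the gas phase. This step's reaction energy is -30.8 kcal/mol at B3LYP/def2-SVP and -40.6 kcal/mol at B3LYP-D3(BJ)/def2-SVP; the shift is -9.8 kcal/mol. Within the class, over 182 counted steps, the median shift is -8.8 kcal/mol and eight of ten fall between -11.0 kcal/mol and -6.9 kcal/mol; this step, one of those counted, lies inside that span. For a further step of this class, the class's rule gives that step's reaction energy at B3LYP-D3(BJ)/def2-SVP as the one at B3LYP/def2-SVP less 8.8 kcal/mol; 2.2 kcal/mol is the margin, that span's farthest reach from its median; what the margin covers is the shift's spread among the counted steps, not the error of either level. For this step the rule yields -30.8 kcal/mol less 8.8 kcal/mol, that is -39.6 kcal/mol; the value computed at B3LYP-D3(BJ)/def2-SVP is -40.6 kcal/mol, a gap of 1.0 kcal/mol, inside the margin; taken over unchanged, the value at B3LYP/def2-SVP would lie 9.8 kcal/mol from the one at B3LYP-D3(BJ)/def2-SVP.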